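`O=C(C(F)(F)F)[C:7]1=[CH:4][C:2](=O)[CH2:5]1`

Start with the ring, which has four atoms: C2, C4, C7 and C5. C2 is a ketone carbon with its oxygen on the ring. On one side of it stands C4, a ring carbon with one hydrogen, and on the other stands C5, a methylene carbon with two hydrogens. C7 sits across the ring from C2, joined to C4 by the ring double bond and to C5 by a single bond. C7 also carries the side chain, a second ketone whose far side is the trifluoromethyl group. That group therefore stands one atom away from C5 and two atoms away from C2.

The step as drawn is `O=C(C(F)(F)F)[C:7]1=[CH:4][C:2](=O)[CH2:5]1>>O=C(C(F)(F)F)[C:7]([CH:4]=[C:2]=O)=[CH2:5]`.

The step drawn here, read from left to right, is an electrocyclic ring opening of a cyclobutenone to a vinylketene.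

Reading the two sides against each other, C2-C5 breaks and the ring is gone. C7-C5 rises to a double bond, leaving C5 as a methylene end. C4-C7 drops to a single bond, and C2-C4 rises to a double bond. The side chain stays on C7 as drawn.

A chemist holding this compound has two plain questions. What does it cost to pull the ring open, and where does the open chain lie relative to the ring? A third question comes with a computed answer: how far do those numbers differ from one level to another on these same structures?

The saddle point and the minima on both sides were optimised at B3LYP-D3(BJ)/def2-SVP, and each other level here is a single point on those structures. Here the level is B3LYP-D3(BJ)/def2-SVP in the gas phase, energies are told in electronic energy and a barrier is measured from the reactant at its lowest located minimum, save where something else is named. The ring opening comes with a barrier that comes to 25.7 kcal/mol in electronic energy above the reactant at its lowest located minimum at B3LYP-D3(BJ)/def2-SVP in the gas phase. For the whole step, the calculation has a -10.0 kcal/mol reaction energy in electronic energy between the reactant and the product, each at its lowest located minimum at B3LYP-D3(BJ)/def2-SVP in the gas phase.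

The same structures now go through a second single point. What does the saddle point cost there? The ring opening there carries a barrier that comes to 28.1 kcal/mol in electronic energy above the reactant at its lowest located minimum at M06-2X/def2-TZVP//B3LYP-D3(BJ)/def2-SVP in the gas phase. The open chain and the ring stand apart by a -9.1 kcal/mol reaction energy in electronic energy between the reactant and the product, each at its lowest located minimum at M06-2X/def2-TZVP//B3LYP-D3(BJ)/def2-SVP in the gas phase. In electronic energy in the gas phase, the change from B3LYP-D3(BJ)/def2-SVP to M06-2X/def2-TZVP//B3LYP-D3(BJ)/def2-SVP raises the barrier, counted from the reactant at its lowest located minimum, by 2.4 kcal/mol.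

One more single point remains, again on those structures, and the same questions go to it. The ring opening now carries a barrier that comes to 29.8 kcal/mol in electronic energy above the reactant at its lowest located minimum at ωB97X-D/6-311+G(d,p)//B3LYP-D3(BJ)/def2-SVP in the gas phase. The step as a whole has a -4.8 kcal/mol reaction energy in electronic energy between the reactant and the product, each at its lowest located minimum at ωB97X-D/6-311+G(d,p)//B3LYP-D3(BJ)/def2-SVP in the gas phase. In electronic energy in the gas phase, the change from B3LYP-D3(BJ)/def2-SVP to ωB97X-D/6-311+G(d,p)//B3LYP-D3(BJ)/def2-SVP raises the barrier, counted from the reactant at its lowest located minimum, by 4.1 kcal/mol.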